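`Fc1cccc([N:7]=[N+:1]=[N-:5])c1.O=[N+]([O-])[CH:9]=[CH2:3]>>O=[N+]([O-])[C@@H:9]1[N:7](c2cccc(F)c2)[N:1]=[N:5][CH2:3]1`

`Fc1cccc([N:7]=[N+:1]=[N-:5])c1.N#CC[CH:9]=[CH2:3]>>N#CC[C@H:9]1[N:7](c2cccc(F)c2)[N:1]=[N:5][CH2:3]1`

Each of the two reactions drawn here, read from left to right, is a 1,3-dipolar cycloaddition of an azide to an alkene.

Both members share the same azide, an aryl azide whose benzene ring carries a fluorine meta to the azide chain. Its three nitrogens run in a line: N7 is bonded to the ring, N1 is the central atom with the formal positive charge, and N5 is the terminal atom with the formal negative charge. Both members also share the alkene carbons C9 and C3: C3 is an unsubstituted methylene end, and C9 bears one hydrogen and the group that varies. Two bonds form in each reaction, N7-C9 and N5-C3. N7-N1 drops to a single bond, C9-C3 drops to a single bond, and no bond is drawn as breaking. The one group that is changed stands directly on C9, a reacting atom that gains a bond to N7. In the nitro member the alkene is nitroethene, and the nitrogen of the nitro group is bonded to C9. In the cyanomethyl member the alkene is allyl cyanide, and a methylene carbon bonded to C9 carries the cyano group. Each product is a triazoline, a five-membered ring of N7, N1, N5, C3 and C9, uncharged as drawn, with a double bond between N1 and N5. The aryl ring stays on N7, and the varied group stays on C9.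

The energies at both levels rest on the geometries optimised at B3LYP-D3(BJ)/def2-SVP; the numbers compared are electronic energies in the gas phase; either member's barrier starts from the separated molecules; at 1.0 kcal/mol or less a gap counts as too close to call. At B3LYP-D3(BJ)/def2-SVP the barrier is 10.4 kcal/mol for the nitro member and 12.0 kcal/mol for the cyanomethyl member; the nitro member's is the lower by 1.6 kcal/mol. For the nitro member the barrier at B3LYP-D3(BJ)/def2-TZVP is 14.6 kcal/mol, for the cyanomethyl member it is 15.8 kcal/mol, a gap of 1.2 kcal/mol with the nitro member as the lower. Between B3LYP-D3(BJ)/def2-SVP and B3LYP-D3(BJ)/def2-TZVP the two barriers move by +4.2 kcal/mol (the nitro member) and +3.8 kcal/mol (the cyanomethyl member); the gap, the cyanomethyl member's barrier less the nitro member's, goes from +1.6 kcal/mol to +1.2 kcal/mol: a move of 0.4 kcal/mol. Taking the counted pairs of the class together, 837 pairs of 758 reactions, a gap moves by 0.5 kcal/mol in the median where a barrier moves by 4.2 kcal/mol (sizes alone), and by 1.0 kcal/mol or less in eight pairs of ten; where the gap is called at B3LYP-D3(BJ)/def2-SVP, in 487 pairs, the order holds at B3LYP-D3(BJ)/def2-TZVP in 395, turns in none and is too close to call in 92; this pair is among those counted. Where a further pair of the class comes in, what the gap is at B3LYP-D3(BJ)/def2-SVP serves as the estimate at B3LYP-D3(BJ)/def2-TZVP, and eight of ten stay within 1.0 kcal/mol of that; the barriers themselves move at least twice as far: 4.2 kcal/mol in the median against 0.5 kcal/mol; these numbers leave aside how near either level comes to the truth. This pair's gap moves by 0.4 kcal/mol, within the allowance of 1.0 kcal/mol; the pair's order holds: the nitro member has the lower barrier at B3LYP-D3(BJ)/def2-SVP and at B3LYP-D3(BJ)/def2-TZVP.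

How often such an estimate holds was counted on some computed cases of the class; for further cases it may hold less often.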